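`C[B:5](C)[CH2:4][C:2](c1ccco1)=[O:7]`

Read from the boron outward, the drawing has two methyl groups on B5, the methylene carbon C4 beside it, and a furan ring on the carbonyl carbon C2: `C[B:5](C)[CH2:4][C:2](c1ccco1)=[O:7]>>C[B:5](C)[O:7][C:2](c1ccco1)=[CH2:4]`. As drawn, from left to right, this step is a 1,3-shift of boron from carbon to oxygen in an alpha-boryl ketone.

On the left stands a ketone whose carbonyl carbon C2 holds O7 by a double bond and C4 by a single bond. The furan ring joins C2 through the ring carbon next to the ring oxygen. C4 bears two hydrogens and the boron B5, and the three neighbours of B5 on this side are all carbons: C4 and the two methyl carbons. O7 has C2 as its only neighbour.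

On the right stands a boron enolate, an alkene with C4 as its methylene end and with the furan ring and O7 on C2. O7 links C2 to B5, and the three neighbours of B5 on this side are O7 and the two methyl carbons. B5-O7 is the new bond on the product side, and B5-C4 is lost: boron passes from C4 to O7. In the same step, C4-C2 rises to a double bond and C2-O7 drops to a single bond.

Only the level of the energy changes: the geometries are those of B3LYP-D3(BJ)/def2-SVP; each reaction energy is taken between the reactant and the product, each at its lowest located minimum; electronic energies in the gas phase are used throughout. At M06-2X/def2-TZVP this step's reaction energy is -18.7 kcal/mol; at ωB97M-V/def2-TZVP it is -15.6 kcal/mol: a shift of +3.1 kcal/mol. Over 68 counted steps of this class, the same change of level shifts the reaction energy by +2.8 kcal/mol in the median, by +2.5 kcal/mol to +3.6 kcal/mol in eight of ten; this step, one of those counted, lies inside that span. As to a further step of the class, its reaction energy at M06-2X/def2-TZVP plus 2.8 kcal/mol stands for the one at ωB97M-V/def2-TZVP, with a margin of 0.8 kcal/mol, as far as that span reaches from the median; that margin is on the change of level alone. For this step the rule yields -18.7 kcal/mol plus 2.8 kcal/mol, that is -15.9 kcal/mol, against -15.6 kcal/mol at ωB97M-V/def2-TZVP, a gap of 0.3 kcal/mol, inside the margin.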